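`O=c1o[c:1](-c2ccccc2)[cH:7][cH:8][cH:4]1.OC[C:3]#[CH:5]`

The question is this: for the step drawn here, what barrier does each of two kinds of calculation give, where does the difference between them stand among steps of the same class, and what allowance belongs on a next step of that class?

As drawn, a phenyl group sits on C1 of the pyrone and a hydroxymethyl group on C3 of the alkyne in `O=c1o[c:1](-c2ccccc2)[cH:7][cH:8][cH:4]1.OC[C:3]#[CH:5]>>O=C1O[C@@:1]2(c3ccccc3)[CH:7]=[CH:8][C@@H:4]1[C:3](CO)=[CH:5]2`. As drawn, from left to right, this step is a Diels-Alder reaction of a 2-pyrone with an alkyne.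

The pyrone, `O=c1o[c:1](-c2ccccc2)[cH:7][cH:8][cH:4]1`, is a six-membered ring of five carbons and one oxygen. The ring oxygen joins C1 to the carbonyl carbon, and the carbonyl carbon is bonded to C4. C1 carries the phenyl group and no hydrogen, while C7, C8 and C4 each carry one hydrogen. The alkyne, `OC[C:3]#[CH:5]`, is propargyl alcohol: C3 carries the hydroxymethyl group, and C5 is the terminal alkyne carbon with one hydrogen.

Two bonds form. C4-C3 joins the ring carbon beside the carbonyl group to the substituted alkyne carbon, and C1-C5 joins the phenyl-bearing carbon to the terminal alkyne carbon. Drawn with localised bonds, the pyrone has double bonds at C7-C1 and C4-C8 and a single bond at C8-C7. C7-C1 and C4-C8 each drop to a single bond, C8-C7 rises to a double bond, and the triple bond C3-C5 becomes a double bond.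

The product, `O=C1O[C@@:1]2(c3ccccc3)[CH:7]=[CH:8][C@@H:4]1[C:3](CO)=[CH:5]2`, is a bicycle with a new six-membered carbocycle of C1, C7, C8, C4, C3 and C5, bridged across C1 and C4 by the ring oxygen and the carbonyl carbon. C1 now bears the phenyl group, the ring oxygen, C7 and C5, and C4 bears its hydrogen, the carbonyl carbon, C8 and C3.

Barriers from the separated molecules, in electronic energy, in the gas phase, on geometries optimised at B3LYP-D3(BJ)/def2-SVP. -0.7 kcal/mol: by so much this step's barrier moves from M06-2X/def2-TZVP, 21.8 kcal/mol, to ωB97M-V/def2-TZVP, 21.1 kcal/mol. Among the 163 steps of its class computed alike the median move is -0.5 kcal/mol; between -1.0 kcal/mol and -0.1 kcal/mol lie eight of ten: this step lies inside that span. A small median move, -0.5 kcal/mol: what counts on a next step of this class computed alike is the allowance, 0.5 kcal/mol around the barrier at M06-2X/def2-TZVP with the median added: it held in eight of ten or more of these steps. This step's own sum, 21.3 kcal/mol, misses its barrier at ωB97M-V/def2-TZVP by 0.2 kcal/mol: within the allowance; taken as it is, the barrier at M06-2X/def2-TZVP misses that at ωB97M-V/def2-TZVP by 0.7 kcal/mol; this step is one of the 163 steps counted.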